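The bonds to make and break are read off the labelled drawing: `COCC[C:8](=[O:5])[CH2:9][Si:4](C)(C)C>>COCC[C:8]([O:5][Si:4](C)(C)C)=[CH2:9]`. Si4-O5 has to be made and Si4-C9 has to be broken. The step drawn here, read from left to right, is a 1,3-shift of a silyl group from carbon to oxygen. The left side, `COCC[C:8](=[O:5])[CH2:9][Si:4](C)(C)C`, is a ketone. Its carbonyl carbon C8 carries O5 by a double bond and has two carbon neighbours: the methylene carbon C9 on one side, and on the other a chain of two methylene groups that ends in a methoxy group. O5 has C8 as its one partner here. C9 carries two hydrogens, and its remaining bond goes to Si4. Si4 bears three methyl groups, and C9 is its fourth neighbour. The right side, `[CH2:9]=[C:8](CCOC)[O:5][Si:4](C)(C)C`, is a silyl enol ether and an isomer of the ketone. Here O5 has two partners, C8 and Si4. C9 is a terminal methylene end, with two hydrogens and C8 as its one heavy neighbour. C8 has three neighbours: O5, C9 and the chain. The silicon passes from C9 to O5. C8-O5 drops to a single bond. C9-C8 rises to a double bond. The two levels differ in how the energy is computed, not in the structures: the geometries are those of B3LYP-D3(BJ)/def2-SVP; electronic energies in the gas phase are used throughout; reaction energies are differences between the reactant and the product, each at its lowest located minimum. This step's reaction energy reads -2.9 kcal/mol at B3LYP-D3(BJ)/def2-SVP and -6.8 kcal/mol at B3LYP-D3(BJ)/def2-TZVP; the shift is -3.9 kcal/mol. Over 203 counted steps of this class, the median shift is -2.5 kcal/mol, with eight of ten between -3.3 kcal/mol and -1.8 kcal/mol; this step is among those counted and lies under that span. With a further step of this class in hand, the reaction energy at B3LYP-D3(BJ)/def2-TZVP is estimated as the one at B3LYP-D3(BJ)/def2-SVP less 2.5 kcal/mol, with a margin of 0.8 kcal/mol, as far as that span reaches from the median; such a margin covers the move from one level to the other and says nothing of the error left at the second. Worked on this step, -2.9 kcal/mol less 2.5 kcal/mol makes -5.4 kcal/mol; the calculation at B3LYP-D3(BJ)/def2-TZVP has -6.8 kcal/mol, a gap of 1.4 kcal/mol, outside the margin.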